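What has to be known at once is what is drawn: `s1cc2c(c1)c(=O)n(CCN1CCN(c3ccc(Cl)cc3)CC1)[c:9](=[O:4])[nH:7]2.[OH2:5]>>n1(CCN2CCN(c3ccc(cc3)Cl)CC2)[c:9]([OH:4])[n:7]c2cscc2c1=O.[OH2:5]`. The forecaster pictured both protons moving in one event without separated ions. The drawing shows a proton shift from a nitrogen to the oxygen of the carbonyl group beside it, with water carrying the proton. The forecaster was given the drawings, the changing bonds, the method and the questions, and no number.

How high should such a step stand? The forecaster reasoned that the product should lie uphill because the step gives up the strong urea carbonyl for a carbon-nitrogen double bond and a hydroxyl group. What might soften that cost? The forecaster argued that the fused thiophene ring and the second carbonyl group should make N7 a little more acidic. The bent proton relay was thought to add substantially to the climb. Zero-point loss in the moving hydrogen modes should take a part of that back. Tightening the water should add only a small entropic penalty. The forecaster judged that the transition state should lie well above the product.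

And the saddle point's geometry? The forecaster reasoned that an uphill step should have a late transition state with respect to the N7-H7 bond. It expected H7 near or past the midpoint. It expected N7-H7 to be stretched and the forming H7-O5 bond to be fairly short.

The coordinates and energies stem from OrbMol v2, a neural network potential. The potential approximates ωB97M-V with def2-TZVPD. A small network taught on related steps at the potential's target DFT level corrected the electronic energies. Energies are gas-phase free energy (low modes treated after Grimme, at 298 K and 1 atm), counted from the complex of the two partners.

How much does the product cost? The calculation reports a 10.1 kcal/mol reaction energy from one end of the path to the other, the products staying together as one complex. How high is the climb itself? The reactants face a barrier of 17.3 kcal/mol; the blind forecast of 27.0 kcal/mol for the barrier ended up 9.7 kcal/mol too high. The start is one located arrangement of the partners, in one conformer, which need not be the lowest.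

Now the proton that the water gives up: what holds H5 on each side? The reactant has H5-O5 measuring 0.97 Å at the start of the path. The saddle point has H5-O5 at 1.20 Å at the saddle point, beside O4-H5 of length 1.24 Å in the transition state. The product has O4-H5 of length 0.99 Å at the product end of the path.

What remains of each bond there? GFN2-xTB provided the Wiberg bond orders. The same pair carries an H5-O5 bond order of 0.45 at the saddle point and an O4-H5 bond order of 0.39. Around C9 stand a C9-N7 bond order of 1.38 and an O4-C9 bond order of 1.33. What of H7? Its two bonds carry an N7-H7 bond order of 0.35 and an H7-O5 bond order of 0.52.

Lengths come next, from the nitrogen side. The reactant has N7-H7 measuring 1.02 Å at the path's reactant end. The saddle point has an N7-H7 separation of 1.33 Å. The guess of 1.32 Å for N7-H7 turned out 0.01 Å too short.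

On the oxygen side, the product has H7-O5 measuring 0.98 Å at the product end of the path. The saddle point has H7-O5 at 1.17 Å. The guess of 1.20 Å for H7-O5 turned out 0.03 Å too long. The correction enters the electronic energy only, and the thermal terms are the potential's own.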